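Which bonds have to be made and broken can be read from the labels of this reaction: `O=c1o[cH:6][cH:8][cH:2][cH:9]1.O=[N+]([O-])c1ccc([C:5]#[CH:4])cc1>>O=C1O[C@H:6]2[CH:8]=[CH:2][C@@H:9]1[C:5](c1ccc([N+](=O)[O-])cc1)=[CH:4]2`. The step drawn here, read from left to right, is a Diels-Alder reaction of a 2-pyrone with an alkyne.

Which bonds are new? Two bonds form, C9-C5 and C6-C4. Each joins one end of the diene to one carbon of the alkyne. No bond breaks outright.

Which bonds change their order? As drawn in the pyrone, C8-C6 and C9-C2 are double bonds, and each drops to a single bond. C2-C8 is the single bond between them, and it rises to a double bond. C5-C4 is the triple bond of the alkyne, and it drops to a double bond.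

What are the two molecules? `O=c1cccco1` is a six-membered ring of five carbons and one oxygen, with a carbonyl group as part of the ring. `C#Cc1ccc([N+](=O)[O-])cc1` is a terminal alkyne on a benzene ring that carries a nitro group para to the alkyne.

What stands at the reacting atoms? C6 carries a hydrogen and is bonded to the ring oxygen. C9 carries a hydrogen and is bonded to the carbonyl carbon. C8 and C2 each carry a hydrogen. On the alkyne, C5 carries the nitrophenyl ring and C4 carries a hydrogen.

What is new in the product? `O=C1O[C@H:6]2[CH:8]=[CH:2][C@@H:9]1[C:5](c1ccc([N+](=O)[O-])cc1)=[CH:4]2` holds a new six-membered ring of carbon atoms, bridged by the ester link of the former pyrone. C6 and C9 are now bridgeheads with four single bonds each, and C5 keeps its nitrophenyl ring on the new double bond to C4.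

Both barriers are electronic energies in the gas phase, counted from the separated molecules, on geometries from B3LYP-D3(BJ)/def2-SVP. This step's barrier is 23.1 kcal/mol at M06-2X/def2-TZVP and 22.9 kcal/mol at ωB97M-V/def2-TZVP: it moves by -0.2 kcal/mol. For that change the class's median is -0.6 kcal/mol over 77 steps computed alike; eight of ten lie between -0.9 kcal/mol and +0.1 kcal/mol; this step lies inside that span. The barrier at M06-2X/def2-TZVP with the class's median added came within 0.7 kcal/mol of the barrier at ωB97M-V/def2-TZVP in eight of ten or more of these steps: allow for as much on a next step of the class. For this step the sum is 22.5 kcal/mol and the barrier at ωB97M-V/def2-TZVP 22.9 kcal/mol: 0.4 kcal/mol apart, within the allowance; taken as it is, the barrier at M06-2X/def2-TZVP misses that at ωB97M-V/def2-TZVP by 0.2 kcal/mol; this step is itself among the 77 steps counted.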